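Put yourself in the seat of somebody who has only the drawings and no computer. The forecaster thought first of a shift of the tert-butyl group from one ring carbon to its neighbour. You can read the same thing off the structures. The reactant is `C[C:6](C)(C)[CH:3]1C(O)=C[O+:1]=[C-:7]1`, a five-membered ring in which C3 carries the tert-butyl group through its quaternary carbon C6, and in which C7 is drawn with a negative formal charge next to a positively charged O1. The product is `C[C:6](C)(C)[c:7]1[o:1]cc(O)[cH:3]1`, a furan with the tert-butyl group now on C7. So C6-C3 breaks and C6-C7 forms, and C6, C3 and C7 are the three reacting atoms that make up the ring at the saddle point.

How did the reasoning go from there? The forecaster pictured the reactant as a carbene at C7 that the lone pair of O1 stabilises. It reasoned that the shift destroys this carbene and creates an aromatic ring in one motion, so that the driving force should be very large. The forecaster pictured a bridged arrangement in which the migrating carbon would be bonded partly to both ring carbons. It thought that an alkyl group should migrate less readily than hydrogen, and, mistakenly, that a quaternary carbon should move more reluctantly still; in fact a tert-butyl group usually shifts to an electron-poor centre more readily than a methyl or primary alkyl group does. It also argued that the oxygen lone pair would blunt the appetite of C7 for the migrating bond. Against this, the forecaster reasoned that so much energy released should place the transition state before the midpoint of the path. The breaking bond was expected to be stretched only a little there, and the new bond was expected to be still long. The barrier, in the forecaster's view, would lie above that of a simple hydrogen shift and below that of an ordinary bond homolysis.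

Now turn to the calculation, and begin with the geometry. What does the saddle point look like? It is a true one, with a single imaginary frequency of 381i cm-1. For the bond that is being made, the optimised structure has C6-C7 measuring 2.14 Å at the transition state. The forecast of 2.20 Å for C6-C7 is 0.06 Å longer than the calculated value and counts as a hit. For reference, the path ends with C6-C7 measuring 1.51 Å at the product end of the path. The bond that is being given up starts with C6-C3 measuring 1.56 Å at the reactant end of the path, and at the top of the path you find C6-C3 measuring 2.12 Å at the transition state. On this second distance, the forecast of 1.90 Å for C6-C3 is 0.22 Å shorter than the calculated value.

How far have the two bonds come by then? One convention before you look: charges are IAO charges and bond orders are Wiberg bond orders in the IAO basis, at B3LYP-D3(BJ)/def2-SVP. At the saddle point there are a C6-C7 bond order of 0.35 at the transition state and a C6-C3 bond order of 0.41. Counted as progress, C6-C7 has made 34% of its change in bond order, and C6-C3 has made 56% of its change in bond order. On average the two forming and breaking bonds stand at 45% of their change in bond order. As to where on the path that places the saddle point, the blind forecast that the transition state would be early does not hold: the saddle point is central.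

You still need the energies, and they need a convention of their own: barriers are counted from the minimum at the reactant end of the path; unless something else is named they are given in electronic energy, in the gas phase, at ωB97M-V/def2-TZVP//B3LYP-D3(BJ)/def2-SVP. What does the shift release? Between the two ends of the path, the computed result is a reaction energy in electronic energy between the minima at the two ends of the path at ωB97M-V/def2-TZVP//B3LYP-D3(BJ)/def2-SVP in the gas phase that comes to -59.2 kcal/mol. And how high is the climb? Crossing the saddle point costs a 27.6 kcal/mol barrier in electronic energy above the minimum at the reactant end of the path at ωB97M-V/def2-TZVP//B3LYP-D3(BJ)/def2-SVP in the gas phase. The blind forecast of 13.0 kcal/mol for the barrier in electronic energy above the minimum at the reactant end of the path at ωB97M-V/def2-TZVP//B3LYP-D3(BJ)/def2-SVP in the gas phase lies 14.6 kcal/mol under the calculated value.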